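The question is which bonds change between the two sides of this step and how the step stands within its class. In the ketene `O=[C:5]=[CH:8]Cl`, C8 carries a chlorine atom and one hydrogen; in the aldehyde `CCC[CH:9]=[O:7]`, C9 carries a propyl chain and one hydrogen. The product side is the single molecule `CCC[C@@H:9]1[C@H:8](Cl)[C:5](=O)[O:7]1`. As drawn, from left to right, this step is a [2+2] cycloaddition of a ketene with a carbonyl compound to a beta-lactone. Chloroketene has C5 at its centre, joined by double bonds to C8 and to its terminal oxygen. In butanal, C9 is the carbonyl carbon and O7 the carbonyl oxygen. The product holds a four-membered ring of three carbons and one oxygen. C8-C9 is a new bond that joins the two reactants through carbon, and C5-O7 is a new bond that joins the central carbon of the ketene to the aldehyde oxygen. C8-C5 drops to a single bond, and C9-O7 drops to a single bond. C8 and C9 are both drawn as stereocentres, with a defined configuration at each. The energies are electronic, in the gas phase; the two levels differ in how the energy is computed, not in the structures: the geometries are those of B3LYP-D3(BJ)/def2-SVP; each reaction energy is taken between the separate, relaxed molecules of the two sides. From B3LYP-D3(BJ)/def2-SVP to B3LYP-D3(BJ)/def2-TZVP this step's reaction energy goes from -37.7 kcal/mol to -31.7 kcal/mol; that is a shift of +6.0 kcal/mol. Within the class, over 383 counted steps, shifts run from +5.4 kcal/mol to +7.4 kcal/mol in eight cases of ten, with a median of +6.3 kcal/mol; this step, one of those counted, lies inside that span. Given a further step of the class, the class's rule gives that step's reaction energy at B3LYP-D3(BJ)/def2-TZVP as the one at B3LYP-D3(BJ)/def2-SVP plus 6.3 kcal/mol, give or take 1.1 kcal/mol, that span's farthest reach from its median; what the margin covers is the shift's spread among the counted steps, not the error of either level. Applied to this step, the rule turns -37.7 kcal/mol into -31.4 kcal/mol (plus 6.3 kcal/mol); the calculation at B3LYP-D3(BJ)/def2-TZVP has -31.7 kcal/mol, 0.3 kcal/mol away, inside the margin.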